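What does "the barrier" mean for the step `Cl[C:8]#[N+:3][O-:5].CS[C:6]1=[CH:4]C(=O)C=CC1=O>>CS[C@@:6]12C(=O)C=CC(=O)[C@@H:4]1[O:5][N:3]=[C:8]2Cl`, where one saddle point can be quoted as several numbers, all correct?

Two bonds have to be made, C8-C6 and O5-C4, and no bond is drawn as breaking. C6-C4 drops to a single bond. C8-N3, drawn triple in the reactant, is drawn double in the product. C6 keeps its methylthio group, C8 keeps its chlorine and C4 keeps its hydrogen. The new ring has five atoms, C4, C6, C8, N3 and O5, and it shares C4 and C6 with the six-membered carbon ring. As drawn, from left to right, this step is a 1,3-dipolar cycloaddition of a nitrile oxide to an alkene.

Three questions are open. How high is the saddle point on the standard footing? From which starting point is that height counted? How far does the number move from one level of theory to another?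

For the whole answer, the level is ωB97M-V/def2-TZVP//B3LYP-D3(BJ)/def2-SVP in the gas phase, the energies are given in electronic energy and a barrier is counted from the separated molecules, unless something else is named. The calculation gives the step a barrier of 11.0 kcal/mol at ωB97M-V/def2-TZVP//B3LYP-D3(BJ)/def2-SVP in the gas phase, in electronic energy, above the separated molecules.

The two partners can also meet and form a complex, and this minimum at the reactant end of the path is a starting point of its own. The same saddle point then carries a barrier of 16.7 kcal/mol at ωB97M-V/def2-TZVP//B3LYP-D3(BJ)/def2-SVP in the gas phase, in electronic energy, above the complex of the two partners. The gap between these two zeros can also be stated at the level of the geometry itself. Counted from the complex of the two partners the barrier in electronic energy at B3LYP-D3(BJ)/def2-SVP in the gas phase is 8.4 kcal/mol higher than counted from the separated molecules. The depth of the complex is no sharp number here: in a double-zeta basis close partners borrow each other's basis functions, and that lowers both the complex and the transition state by a few kcal/mol against the separated molecules.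

The next question concerns the level of theory, with the structures left untouched. Level after level on the same structures (the saddle point and the minima on both sides, from B3LYP-D3(BJ)/def2-SVP), the barrier in electronic energy above the separated molecules in the gas phase reads 6.1 kcal/mol at B3LYP-D3(BJ)/def2-SVP, 14.7 kcal/mol at B3LYP/6-31G(d), 11.4 kcal/mol at ωB97X-D/6-311+G(d,p) and 11.0 kcal/mol at ωB97M-V/def2-TZVP. From B3LYP-D3(BJ)/def2-SVP to B3LYP/6-31G(d)//B3LYP-D3(BJ)/def2-SVP the barrier, counted from the separated molecules, rises by 8.6 kcal/mol; both barriers are in electronic energy in the gas phase. Likewise, from B3LYP-D3(BJ)/def2-SVP to ωB97X-D/6-311+G(d,p)//B3LYP-D3(BJ)/def2-SVP the barrier, counted from the separated molecules, rises by 5.3 kcal/mol; both barriers are in electronic energy in the gas phase.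

Where does the step lead once both new bonds stand in the five-membered ring? The step has a -28.2 kcal/mol reaction energy at B3LYP-D3(BJ)/def2-SVP in the gas phase, in electronic energy, between the minima at the two ends of the path. The same step shows a -39.4 kcal/mol reaction energy at ωB97M-V/def2-TZVP//B3LYP-D3(BJ)/def2-SVP in the gas phase, in electronic energy, between the minima at the two ends of the path.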